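The bonds to be made and broken can be read off `C[C:5](C)=[C:6]=O.CC[C:3]#[C:4]C>>CC[C:3]1=[C:4](C)[C:6](=O)[C:5]1(C)C`: C5-C3 forms and C6-C4 forms, two new carbon-carbon single bonds, while no bond breaks outright. C5-C6 drops to a single bond and C4-C3 drops to a double bond. As drawn, from left to right, this step is a [2+2] cycloaddition of a ketene with an alkyne to a cyclobutenone. The ketene, `C[C:5](C)=[C:6]=O`, is a small molecule of four carbons and one oxygen. C5 carries two methyl groups and is doubly bonded to C6. C6 is also doubly bonded to the oxygen and has no other neighbour. The alkyne, `C[C:4]#[C:3]CC`, is a chain of five carbons with its triple bond between C3 and C4. C3 carries an ethyl group and C4 carries a methyl group, so the two ends of the triple bond bear different groups. None of the four carbons C3, C4, C5 and C6 bears a hydrogen. The pairing in the drawing is specific: C3, with its ethyl group, is joined to C5, the carbon with the two methyl groups, and C4, with its methyl group, is joined to C6, the carbon with the oxygen. Every atom of both molecules stays in the product, `CC[C:3]1=[C:4](C)[C:6](=O)[C:5]1(C)C`, which has nine carbons and one oxygen. New in it is a four-membered ring of C3, C4, C6 and C5. C5 now has four single bonds, C6 is a ring ketone carbon, and the double bond of the ring lies between C3 and C4. Electronic energies in the gas phase, barriers from the separated molecules; both levels on geometries from B3LYP-D3(BJ)/def2-SVP. At M06-2X/def2-TZVP this step's barrier is 24.4 kcal/mol, at ωB97M-V/def2-TZVP 23.3 kcal/mol: a move by -1.1 kcal/mol. Its class, 33 steps computed alike, has a median of -0.8 kcal/mol for that change, with eight of ten from -1.4 kcal/mol to +0.3 kcal/mol: this step lies inside that span. What to allow for on a next step of this class computed alike: 1.1 kcal/mol around the barrier at M06-2X/def2-TZVP with the class's median added, as in eight of ten or more of these steps. For this step too the sum came within the allowance: 23.6 kcal/mol, 0.3 kcal/mol from its barrier at ωB97M-V/def2-TZVP; without the median added the miss is 1.1 kcal/mol; this step is one of the 33 steps counted.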